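Two bonds have to be made in `Fc1cccc([N:9]=[N+:3]=[N-:5])c1.O=[N+]([O-])[CH:6]=[CH2:7]>>O=[N+]([O-])[C@H:6]1[N:5]=[N:3][N:9](c2cccc(F)c2)[CH2:7]1`: N9-C7 and N5-C6. N9 carries the fluorophenyl ring and N5 is the terminal nitrogen of the azide, while C6 bears the nitro group and C7 is the methylene end of the alkene. C7-C6 drops to a single bond, and so does N9-N3. The product carries a five-membered ring of three nitrogens and two carbons. As drawn, from left to right, this step is a 1,3-dipolar cycloaddition of an azide to an alkene.

How high is the climb to the saddle point on this path? In which kind of energy is that height stated, and from which starting point is it counted? This discussion takes the setting, unless another is named: electronic energy, ωB97M-V/def2-TZVP//B3LYP-D3(BJ)/def2-SVP, the gas phase, with a barrier measured from the separated molecules. With that convention the calculation finds a barrier that comes to 15.9 kcal/mol above the separated molecules, in electronic energy at ωB97M-V/def2-TZVP//B3LYP-D3(BJ)/def2-SVP in the gas phase.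

Take the kind of energy next, going outward from the bare electronic energy. The same saddle point shows a barrier that comes to 17.1 kcal/mol above the separated molecules, in electronic energy with zero-point energy at ωB97M-V/def2-TZVP//B3LYP-D3(BJ)/def2-SVP in the gas phase. The next term is enthalpy. The enthalpy of activation is the enthalpy of the transition state minus the enthalpy of the starting point of the count. The saddle point then shows a barrier that comes to 16.6 kcal/mol above the separated molecules, in enthalpy at ωB97M-V/def2-TZVP//B3LYP-D3(BJ)/def2-SVP in the gas phase. The barrier, counted from the separated molecules, moves by 0.7 kcal/mol when enthalpy takes the place of electronic energy at B3LYP-D3(BJ)/def2-SVP in the gas phase: the two values count as about the same. Free energy comes next, and the computed value is a barrier that comes to 29.2 kcal/mol above the separated molecules, in free energy (harmonic, 1 atm) at ωB97M-V/def2-TZVP//B3LYP-D3(BJ)/def2-SVP in the gas phase. The barrier, counted from the separated molecules, rises by 13.3 kcal/mol when free energy (harmonic, 1 atm) takes the place of electronic energy at B3LYP-D3(BJ)/def2-SVP in the gas phase. A change in the treatment of the low modes leads to a barrier that comes to 30.5 kcal/mol above the separated molecules, in free energy (low modes after Grimme, 1 atm) at ωB97M-V/def2-TZVP//B3LYP-D3(BJ)/def2-SVP in the gas phase. A change of standard state leads to a barrier that comes to 27.3 kcal/mol above the separated molecules, in free energy (harmonic, 1 M) at ωB97M-V/def2-TZVP//B3LYP-D3(BJ)/def2-SVP in the gas phase. Both changes at once give a barrier that comes to 28.6 kcal/mol above the separated molecules, in free energy (low modes after Grimme, 1 M) at ωB97M-V/def2-TZVP//B3LYP-D3(BJ)/def2-SVP in the gas phase.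

Now the starting point. The calculation places a barrier that comes to 20.6 kcal/mol above the complex of the two partners, in electronic energy at ωB97M-V/def2-TZVP//B3LYP-D3(BJ)/def2-SVP in the gas phase. The same complex gives a barrier that comes to 23.4 kcal/mol above the complex of the two partners, in free energy (harmonic, 1 atm) at ωB97M-V/def2-TZVP//B3LYP-D3(BJ)/def2-SVP in the gas phase. How far apart do the two zeros lie? Counted from the complex of the two partners the barrier in electronic energy at B3LYP-D3(BJ)/def2-SVP in the gas phase is 6.5 kcal/mol higher than counted from the separated molecules. The depth of the complex is no sharp number here: in a double-zeta basis close partners borrow each other's basis functions, and that lowers both the complex and the transition state by a few kcal/mol against the separated molecules.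

Where does the step lead? The path ends with a -24.4 kcal/mol reaction energy between the minima at the two ends of the path, in electronic energy at ωB97M-V/def2-TZVP//B3LYP-D3(BJ)/def2-SVP in the gas phase. The same path carries a -20.4 kcal/mol reaction energy between the minima at the two ends of the path, in electronic energy at B3LYP-D3(BJ)/def2-SVP in the gas phase.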